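A: The forecaster had the structures and the bonds that change, and it had no number from the calculation. The step in front of it was `C1([c:9]2[cH:2][c:8](c(OC)c(c2)OC)OC)CCCc2c(ccc(c2)OC)C=1.[CH3:5]>>COc1ccc2C=C([C:9]3=CC(=C([C:8](OC)[C@@H:2]3[CH3:5])OC)OC)CCCc2c1`.

B: What kind of step is that?

A: The drawing shows an addition of a small carbon radical to a ring carbon of a six-membered aromatic ring.

B: Which atoms should I watch?

A: C2 bears a hydrogen and sits in the ring between C8 and C9. C8 carries a methoxy group, and C9 carries the alkenyl substituent. C5 is the carbon of the methyl radical, and C2-C5 is the new bond. In the product C2 carries both the hydrogen and the methyl group, and C2-C8 and C9-C2 each drop to a single bond.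

B: How did the forecaster get from that drawing to a barrier?

A: The forecaster reasoned that C2 would turn from planar to tetrahedral. It expected an early transition state because a carbon-carbon bond would be gained despite the lost ring stabilisation. The forecaster argued that the alkenyl group on C9 and the methoxy group on C8 would stabilise the radical and lower the barrier slightly.

B: Did it count on polar help?

A: It judged that the methyl radical would get no polar help from the ring. The forecaster reasoned that joining two separated species would add an entropy cost on top of the enthalpic barrier.

B: And the forming bond?

A: The forecaster expected C2-C5 to be long at such an early transition state. It thought the stabilised radical might stretch that bond a little further.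

B: Then on to the calculation. What is the basis of its energies?

A: The scale is gas-phase free energy (low modes after Grimme, 1 atm and 298 K), from the separate molecules. Energies and geometries come from OrbMol v2 (a neural network potential).

B: What separates the two sides in energy?

A: The computation shows a reaction energy of -2.8 kcal/mol, between the isolated, relaxed molecules of both sides.

B: And the climb?

A: The transition state carries an 18.8 kcal/mol barrier. The blind forecast of 16.5 kcal/mol for the barrier lay 2.3 kcal/mol too low. The path was followed from one initial conformer.

B: What about the two ring bonds at C2?

A: The ring shows a C2-C8 distance of 1.39 Å at the start of the path and C9-C2 measuring 1.39 Å at the path's start. Next come C2-C8 measuring 1.42 Å at the transition state and C9-C2 measuring 1.42 Å at the saddle point. Then come C2-C8 measuring 1.50 Å at the path's product end and C9-C2 measuring 1.51 Å at the path's product end.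

B: And the new bond to the methyl carbon?

A: The optimised structures show C2-C5 of length 1.55 Å at the end of the path, and the forming bond appears with C2-C5 of length 2.18 Å at the saddle point. The forecast of 2.29 Å for C2-C5 proved 0.11 Å too long. The potential stands in for ωB97M-V in def2-TZVPD. The energy of the separated reactants was raised by four tenths of a kcal/mol, to match DFT on like steps.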